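Question: how high is the barrier of the step `C[B:8](C)[CH2:6][C:1](c1ccccc1)=[O:9]>>C[B:8](C)[O:9][C:1](c1ccccc1)=[CH2:6]`, and how does that number depend on the kind of energy and the level of theory?

Answer: boron, B8, carries two methyl groups and is bonded to the methylene carbon C6. C6 is bonded to the carbonyl carbon C1, and C1 carries a phenyl group and the oxygen O9. Comparing the two sides, B8-C6 breaks and B8-O9 forms, while C6-C1 rises to a double bond and C1-O9 drops to a single bond. The step drawn here, read from left to right, is a 1,3-shift of boron from carbon to oxygen in an alpha-boryl ketone.

From these structures one would expect the boron-oxygen bond to be much stronger than the boron-carbon bond. The forecaster reasoned that trading the carbonyl double bond for a weaker carbon-carbon double bond would cost energy, and it judged that the boron-oxygen gain would outweigh that cost. The phenyl group on C1 should conjugate with the new double bond. The forecaster concluded that the step would run downhill. The forecaster pictured the empty p orbital on boron lying next to the carbonyl pi system. The oxygen lone pair should then reach boron with slight distortion. The forecaster expected the weak bond to C6 and the strong bond to O9 to ease the passage.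

Barriers are counted from the reactant at its lowest located minimum; unless something else is named they are given in electronic energy, in the gas phase, at ωB97M-V/def2-TZVP//B3LYP-D3(BJ)/def2-SVP. The calculation finds a barrier in electronic energy above the reactant at its lowest located minimum at ωB97M-V/def2-TZVP//B3LYP-D3(BJ)/def2-SVP in the gas phase that comes to 8.1 kcal/mol. The blind forecast of 9.0 kcal/mol for the barrier in electronic energy above the reactant at its lowest located minimum at ωB97M-V/def2-TZVP//B3LYP-D3(BJ)/def2-SVP in the gas phase lies 0.9 kcal/mol over the calculated value and counts as a hit.

Now the kinds of energy, one after the other. The next entry is a barrier in electronic energy with zero-point energy above the reactant at its lowest located minimum at ωB97M-V/def2-TZVP//B3LYP-D3(BJ)/def2-SVP in the gas phase that comes to 8.0 kcal/mol. Beside it stands a barrier in enthalpy above the reactant at its lowest located minimum at ωB97M-V/def2-TZVP//B3LYP-D3(BJ)/def2-SVP in the gas phase that comes to 7.3 kcal/mol. The free energy of activation is the free energy of the saddle point minus the free energy of the reactant. The step has a barrier in free energy (harmonic, 1 atm) above the reactant at its lowest located minimum at ωB97M-V/def2-TZVP//B3LYP-D3(BJ)/def2-SVP in the gas phase that comes to 10.2 kcal/mol. It also has a barrier in free energy (low modes after Grimme, 1 atm) above the reactant at its lowest located minimum at ωB97M-V/def2-TZVP//B3LYP-D3(BJ)/def2-SVP in the gas phase that comes to 9.2 kcal/mol. The standard state comes next, with a barrier in free energy (harmonic, 1 M) above the reactant at its lowest located minimum at ωB97M-V/def2-TZVP//B3LYP-D3(BJ)/def2-SVP in the gas phase that comes to 10.2 kcal/mol. The last entry of this series is a barrier in free energy (low modes after Grimme, 1 M) above the reactant at its lowest located minimum at ωB97M-V/def2-TZVP//B3LYP-D3(BJ)/def2-SVP in the gas phase that comes to 9.2 kcal/mol.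

Now the same geometries at other levels. The barrier in electronic energy above the reactant at its lowest located minimum in the gas phase, always with the saddle point and the minima on both sides as optimised at B3LYP-D3(BJ)/def2-SVP, comes to 8.9 kcal/mol at B3LYP-D3(BJ)/def2-SVP, 8.2 kcal/mol at B3LYP/6-31G(d), 9.2 kcal/mol at M06-2X/6-311+G(d,p), 7.4 kcal/mol at PBE0-D3(BJ)/def2-TZVP and 8.1 kcal/mol at ωB97M-V/def2-TZVP. Level by level, going from B3LYP-D3(BJ)/def2-SVP to B3LYP/6-31G(d)//B3LYP-D3(BJ)/def2-SVP, in electronic energy in the gas phase, moves the barrier, counted from the reactant at its lowest located minimum, by 0.7 kcal/mol, which counts as about the same. Likewise, going from B3LYP-D3(BJ)/def2-SVP to M06-2X/6-311+G(d,p)//B3LYP-D3(BJ)/def2-SVP, in electronic energy in the gas phase, moves the barrier, counted from the reactant at its lowest located minimum, by 0.3 kcal/mol, which counts as about the same. In the third comparison, going from B3LYP-D3(BJ)/def2-SVP to PBE0-D3(BJ)/def2-TZVP//B3LYP-D3(BJ)/def2-SVP, in electronic energy in the gas phase, lowers the barrier, counted from the reactant at its lowest located minimum, by 1.5 kcal/mol.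

Where does the step lead? The step has a reaction energy of -17.2 kcal/mol in electronic energy between the minima at the two ends of the path at ωB97M-V/def2-TZVP//B3LYP-D3(BJ)/def2-SVP in the gas phase. It also has a reaction energy of -17.9 kcal/mol in electronic energy between the minima at the two ends of the path at B3LYP-D3(BJ)/def2-SVP in the gas phase. The two sides show a reaction energy of -15.8 kcal/mol in electronic energy between the separate, relaxed molecules of the two sides at ωB97M-V/def2-TZVP//B3LYP-D3(BJ)/def2-SVP in the gas phase. The blind forecast of -20.0 kcal/mol for the reaction energy in electronic energy between the separate, relaxed molecules of the two sides at ωB97M-V/def2-TZVP//B3LYP-D3(BJ)/def2-SVP in the gas phase lies 4.2 kcal/mol under the calculated value.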